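Start at the reactant end of the path, with the two molecules as drawn. The nitrile ylide is `C[C:5]#[N+:3][CH2-:9]`. Its working atoms make a short chain: C5 carries a methyl group and is triply bonded to N3, N3 holds the formal plus charge, and N3 is singly bonded to C9, a methylene end that holds the formal minus charge. The imine is `C[C:8](C)=[N:6]c1ccoc1`. C8 bears two methyl groups and is double bonded to N6, and N6 bears a furan ring.

The whole step is `C[C:5]#[N+:3][CH2-:9].C[C:8](C)=[N:6]c1ccoc1>>C[C:5]1=[N:3][CH2:9][N:6](c2ccoc2)[C:8]1(C)C`. As drawn, from left to right, this step is a 1,3-dipolar cycloaddition of a nitrile ylide to an imine.

Reading the two sides against each other, two bonds form: C5-C8 and C9-N6. C8-N6 drops to a single bond. The drawn product holds a new five-membered ring with two nitrogens in it, and the furan ring stays on its nitrogen. C8 is now a ring carbon with both methyl groups on it, and C5 keeps its methyl group and has a double bond to N3. The drawn product carries no formal charges.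

As a synthetic chemist, I want to know where the energy hill sits on the way from one side to the other, and how tall it is. In what follows, the level is B3LYP-D3(BJ)/def2-SVP in the gas phase, the energies are given in electronic energy and a barrier is counted from the complex of the two partners, unless something else is named. Throughout, the bond orders are of Wiberg's kind, in the IAO basis and the charges are IAO charges.

Along the path the bonds change in one stage. Where does the transition state lie? The transition state comes at 40% of the stretch of the path in which the bonds change. How far have the bond changes come at the transition state? Judged by how far the bond changes have come at the transition state, 26% on average (under 40% early, over 60% late), the transition state is early; the per cent of the stretch says where it lies on the way, which is another measure. How high is the climb to the transition state? The calculation puts it at an 11.9 kcal/mol barrier above the complex of the two partners, in electronic energy at B3LYP-D3(BJ)/def2-SVP in the gas phase. Beside it stands a 13.2 kcal/mol barrier above the complex of the two partners, in electronic energy at ωB97M-V/def2-TZVP//B3LYP-D3(BJ)/def2-SVP in the gas phase.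

Now look at the atoms that are joining, C5 with C8 and C9 with N6. 40% of the way along the stretch of the path in which the bonds change, the electronic energy at B3LYP-D3(BJ)/def2-SVP in the gas phase lies 11.9 kcal/mol above the complex of the two partners; C5-C8 measures 2.21 Å (bond order 0.31), C9-N6 measures 2.47 Å (0.20).

Then keep to the same two pairs of atoms, C5 with C8 and C9 with N6. 97% of the way along that stretch, the energy lies at -36.2 kcal/mol; C5-C8 measures 1.61 Å (bond order 0.92), C9-N6 measures 1.67 Å (0.88).

The point at 97% of that stretch is not the path's end: its energy stands 17.8 kcal/mol above the minimum at the product end of the path. The calculation gives a -54.0 kcal/mol reaction energy between the minima at the two ends of the path, in electronic energy at B3LYP-D3(BJ)/def2-SVP in the gas phase.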